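What could the forecaster see? Only the drawn structures, the list of bonds that change, and the question. It saw no length, no bond order, no energy. I put myself in the same seat and read the structures.

The reactant is `O=C[C:3](C[O:7][CH:9]=O)=[O:5]`. C3 is a ketone carbon. It carries O5 as its carbonyl oxygen, an aldehyde group, and a methylene group. The methylene carries O7, and O7 carries the formyl carbon C9. The product is `O=C[C:3]1([O:5][CH:9]=O)C[O:7]1`. There C3, the methylene carbon and O7 make a three-membered ring, and C9 sits on O5.

I list the changes. C3-O7 forms. C9-O5 forms. C9-O7 breaks. C3-O5 drops to a single bond. The four reacting atoms C3, O5, C9 and O7 make a ring of four atoms at the saddle point. That much anyone can read off.

Now the forecast. The forecaster reasoned that the formyl group would hand over from one oxygen to the other while the freed oxygen closes onto the ketone carbon. It thought the ketone oxygen a weak nucleophile toward the formyl carbon. The forecaster argued that the aldehyde group should help the attack on the ketone carbon. It reasoned that the product gives up a ketone carbonyl for a small ring and should therefore lie above the reactant. From this the forecaster concluded that the transition state should be late. It expected the ring bond to be substantially formed there. It pictured the formyl carbon standing between its two oxygens, with the breaking bond stretched. The forecaster judged that a rearrangement of several bonds with such a product should cost a great deal, and it committed to a barrier on that ground.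

I commit to nothing of my own. I turn to the calculation.

The saddle point and the energies are the RGD1 data set's: electronic energies at B3LYP-D3/TZVP in the gas phase, each side as the set optimised it. The set assigned the saddle point to this reaction with a trained classifier and reports no path followed from it at a DFT level. Bond orders (Wiberg, IAO basis) and IAO charges are ours, at B3LYP-D3(BJ)/def2-SVP on the set's geometries.

Geometry comes before energy. For the three bonds that form or break, the calculation gives lengths of 1.77 Å for C3-O7 and 1.78 Å for C9-O5 and 1.89 Å for C9-O7 at the transition state. I compare the two bonds at the formyl carbon: C9-O7 at the transition state, 1.89 Å, is longer than C9-O5, 1.78 Å. I compare the two forming bonds: C3-O7 at the transition state, 1.77 Å, and C9-O5, 1.78 Å, are about the same.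

Next the bond orders. The calculation gives C3-O7 with a bond order of 0.49 at the transition state and C9-O7 with a bond order of 0.39. The old carbonyl shows C3-O5 with a bond order of 1.31. On how far each bond has come: C3-O7 has made 50% of its change in bond order, and C9-O7 has made 64% of its change in bond order. For the remaining bond, C9-O5 has made 42% of its change in bond order. At the formyl carbon, at the transition state, C9-O5 is less advanced than C9-O7. As an average, the three forming and breaking bonds have made 52% of their change in bond order on average at the transition state. The calculation also gives a synchronicity of 0.89 at the transition state.

A glance at the charges. The two oxygens show O5 with a charge of -0.44 e at the transition state and O7 with a charge of -0.42 e.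

Now the energies. The calculation gives a 64.6 kcal/mol barrier above the reactant. Between the two sides it gives a reaction energy that comes to 23.2 kcal/mol. For the way back it gives a reverse barrier of 41.3 kcal/mol above the product.

I go through the items one at a time. On the ring bond: the blind forecast of 1.80 Å for C3-O7 at the transition state came out 0.03 Å too long, which counts as a hit. On the breaking bond: the forecast of 1.90 Å for C9-O7 came out 0.01 Å too long, which counts as a hit. On the position of the saddle point: the blind forecast that the transition state would be late does not hold: this is a central transition state. On the height: the blind forecast of 49.0 kcal/mol for the barrier came out 15.6 kcal/mol too low.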